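What is actually on the page? The step as drawn is `C[C:3]1=[C:4](c2cccc(C(F)(F)F)c2)[CH2:2][C:8](=O)[O:6][CH2:1]1>>C[C:3]([C:4](c1cccc(C(F)(F)F)c1)=[CH2:2])=[CH2:1].O=[C:8]=[O:6]`. The reactant is a six-membered ring. Its ring atoms, taken in turn, are C1, C3, C4, C2, C8 and O6. C3 carries a methyl group. C4 carries a phenyl ring, and that phenyl ring bears the trifluoromethyl group at a meta position. C3 and C4 share the ring double bond. C8 is a carbonyl carbon, bonded to O6 and to C2, so the ester group forms one part of the ring. C1 and C2 are the two methylene groups. C2 is bonded to C4 and C1 is bonded to C3, so each methylene stands on one end of the ring double bond, and each also stands next to the ester group.

The step drawn here, read from left to right, is a retro-hetero-Diels-Alder loss of carbon dioxide from a 3,6-dihydro-2-pyranone to a diene.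

Setting the two sides against each other gives the list of changes. Two bonds break: C2-C8 and C1-O6. The ester group leaves with C8 and O6 as carbon dioxide, and O6-C8 rises to a double bond. In the diene, C2-C4 rises to a double bond and C3-C1 rises to a double bond, while C4-C3 drops to a single bond. The drawing lists these changes and stops there; what it leaves open has to come from the path. Bonds will be followed here by length and by order, and by bond order is meant the Wiberg bond order in the IAO basis.

So what has to be known? Where on the path does the transition state lie? How high is it? Do C2-C8 and C1-O6 change together, or one after the other?

Energies need a convention of their own: barriers are counted from the minimum at the reactant end of the path; unless something else is named they are given in electronic energy, in the gas phase, at B3LYP-D3(BJ)/def2-SVP. The two bonds to watch are the ones on either side of the ester group. In the calculation, at 1% of the stretch of the path in which the bonds change the electronic energy at B3LYP-D3(BJ)/def2-SVP in the gas phase is 11.8 kcal/mol above the minimum at the reactant end of the path, with C2-C8 at 1.52 Å (bond order 0.94), C1-O6 at 1.58 Å (0.85).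

Where, then, is the saddle point? The transition state lies at 52% of the stretch of the path in which the bonds change. Judged by how far the bond changes have come, the transition state is central.

What do the atoms look like up there? The pairs to check again are C2 with C8 on one side of the ester group, and C1 with O6 on the other. At 52% of the stretch of the path in which the bonds change the electronic energy at B3LYP-D3(BJ)/def2-SVP in the gas phase is 38.0 kcal/mol above the minimum at the reactant end of the path, with C2-C8 at 1.72 Å (bond order 0.66), C1-O6 at 2.25 Å (0.26).

At 52% of that stretch the path is not yet at its end: the energy there lies 38.5 kcal/mol above the minimum at the product end of the path. The whole step has a reaction energy in electronic energy between the minima at the two ends of the path at B3LYP-D3(BJ)/def2-SVP in the gas phase that comes to -0.5 kcal/mol.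

What height does the step have to clear, and does that height stay put when the energy is taken again with a second method on the same geometry? The step comes out with a barrier in electronic energy above the minimum at the reactant end of the path at B3LYP-D3(BJ)/def2-SVP in the gas phase that comes to 38.0 kcal/mol, and beside it stands a barrier in electronic energy above the minimum at the reactant end of the path at ωB97M-V/def2-TZVP//B3LYP-D3(BJ)/def2-SVP in the gas phase that comes to 44.2 kcal/mol.

One question is left, and a sceptic will put it to the path itself: how many stages are there, and in what order do the two breaking bonds go? The path has a single stage. Along the path C2-C8 lags behind C1-O6. How wide is the gap between them? C1-O6 reaches half of its change at 38% of the stretch of the path in which the bonds change, while C2-C8 reaches half of its change at 64% of that stretch.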